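Drawn with labels, `[H]/N=C\[CH2:1][NH2:9].O=[C:4]=[NH:2]>>[H]/N=C\[CH:1]=[N:9]\[H].O=[CH:4][NH2:2]` asks for C4-H1 and N2-H9 to form and for H1-C1 and H9-N9 to break. In this step a carbon-hydrogen bond forms, a hydrogen-nitrogen bond forms, a carbon-hydrogen bond breaks, a hydrogen-nitrogen bond breaks, a carbon-nitrogen single bond becomes a double bond and a carbon-nitrogen double bond becomes a single bond; the steps of its class, steps that start from two molecules, taken from a public data set and computed anew, all share this pattern of bonds between the same elements. The class takes in which changing bonds share an atom and leaves out all else in a structure; in size the members go up to 9 non-hydrogen atoms.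

One molecule, `[H]/N=C\[CH2:1][NH2:9]`, is a two-carbon chain. Its C1 is a methylene carbon holding H1 and one further hydrogen, and it is joined to the amino nitrogen N9, which holds H9 and one further hydrogen. The remaining bond at C1 goes to the carbon of an imine group, whose nitrogen carries a hydrogen of its own. The other molecule, `[NH:2]=[C:4]=O`, is isocyanic acid: C4 stands between N2 and an oxygen, with a double bond to each and no hydrogen on it, and N2 holds one hydrogen. Two hydrogens have to cross between the molecules: H1 goes from carbon to carbon, C1 to C4, and H9 from nitrogen to nitrogen, N9 to N2. At the saddle point the reacting atoms form a ring of six atoms. C1-N9 rises to a double bond and N2-C4 drops to a single bond. New on one side is `[H]/N=C\[CH:1]=[N:9]\[H]`, with a second imine group at C1 and N9, each of these atoms left with one hydrogen. New on the other is formamide, `[NH2:2][CH:4]=O`, with C4 bearing the former H1, the oxygen and N2, and N2 bearing two hydrogens, the former H9 among them.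

On geometries from B3LYP-D3(BJ)/def2-SVP throughout: electronic energies in the gas phase, with barriers from the separated molecules. At M06-2X/def2-TZVP this step's barrier is 51.0 kcal/mol, at ωB97M-V/def2-TZVP 51.1 kcal/mol: a move by +0.1 kcal/mol. Over 33 steps of the class, computed alike, that change has a median of +0.9 kcal/mol; its middle eight tenths run from -0.1 kcal/mol to +1.4 kcal/mol: this step lies inside that span. Here the allowance outweighs the class's median move, +0.9 kcal/mol; for a next step computed alike expect the barrier at ωB97M-V/def2-TZVP within 1.0 kcal/mol of its barrier at M06-2X/def2-TZVP plus the class's median: eight of ten or more of the counted steps lay inside. Left as it stands, this step's 51.0 kcal/mol at M06-2X/def2-TZVP lies 0.1 kcal/mol from its barrier at ωB97M-V/def2-TZVP; with the median added the sum reads 51.9 kcal/mol and misses by 0.8 kcal/mol: within the allowance; for this one step adding the median widens the miss. This step is itself among the 33 steps counted.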